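`CC(=O)OC[CH:8]=[C:7](C)C.C[C:5](=[O:2])[O:9][OH:1]`

The alkene carbon C7 carries two methyl groups, while C8 carries one hydrogen and a methylene group that links it to the ester group. In the peracid, O1 bears H1 and is bonded to O9, and O9 is bonded to the carbonyl carbon C5, whose carbonyl oxygen is O2. The reaction as drawn is `CC(=O)OC[CH:8]=[C:7](C)C.C[C:5](=[O:2])[O:9][OH:1]>>CC(=O)OC[C@H:8]1[C:7](C)(C)[O:1]1.C[C:5]([OH:2])=[O:9]`. As drawn, from left to right, this step is an epoxidation of an alkene by a peracid (the Prilezhaev reaction).

Reading the drawing, C8-O1 and C7-O1 form, and C8-C7 drops to a single bond. The product `CC(=O)OC[C@@H:8]1[O:1][C:7]1(C)C` holds a three-membered ring. On the other partner, O1-O9 and O1-H1 break and H1-O2 forms. C5-O2 drops to a single bond, and O9-C5 rises to a double bond.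

The forecaster reasoned that the two methyl groups on C7 would push electron density into the double bond and make it a good donor toward the electrophilic oxygen. The ester group one carbon removed was expected to withdraw only weakly and to slow the attack very little. The forecaster assumed that this peracid would lack strong withdrawing groups at C5 and that the alkene would compensate. For the overall balance, the forecaster reasoned that the weak oxygen-oxygen bond and a carbon-carbon pi bond would give way to two strong carbon-oxygen sigma bonds and a carbonyl, mistakenly counting as a gain a carbonyl that only replaces the peracid's own. It expected the balance to favour the products strongly even with the three-membered ether to pay for.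

How high, then, is the saddle point? For the figures that now follow, unless the sentence names something else, read every energy as electronic energy at ωB97M-V/def2-TZVP on geometries from B3LYP-D3(BJ)/def2-SVP in the gas phase and every barrier as measured from the separated molecules. The calculation gives the step a barrier of 20.1 kcal/mol above the separated molecules, in electronic energy at ωB97M-V/def2-TZVP//B3LYP-D3(BJ)/def2-SVP in the gas phase. Concerning the barrier, the blind forecast of 14.0 kcal/mol for the barrier in electronic energy above the separated molecules at ωB97M-V/def2-TZVP//B3LYP-D3(BJ)/def2-SVP in the gas phase lies 6.1 kcal/mol under the calculated value.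

The same saddle point can be quoted in other kinds of energy, starting from that electronic value. Zero-point energy is the next rung, with a barrier of 20.2 kcal/mol above the separated molecules, in electronic energy with zero-point energy at ωB97M-V/def2-TZVP//B3LYP-D3(BJ)/def2-SVP in the gas phase. Enthalpy comes after it, with a barrier of 20.0 kcal/mol above the separated molecules, in enthalpy at ωB97M-V/def2-TZVP//B3LYP-D3(BJ)/def2-SVP in the gas phase. The free energy of activation is the difference in free energy between the saddle point and the starting point of the count. The harmonic treatment supplies a barrier of 33.2 kcal/mol above the separated molecules, in free energy (harmonic, 1 atm) at ωB97M-V/def2-TZVP//B3LYP-D3(BJ)/def2-SVP in the gas phase. Its counterpart at the other standard state is a barrier of 31.3 kcal/mol above the separated molecules, in free energy (harmonic, 1 M) at ωB97M-V/def2-TZVP//B3LYP-D3(BJ)/def2-SVP in the gas phase. The low modes after Grimme supply a barrier of 33.7 kcal/mol above the separated molecules, in free energy (low modes after Grimme, 1 atm) at ωB97M-V/def2-TZVP//B3LYP-D3(BJ)/def2-SVP in the gas phase. Changing the standard state for these gives a barrier of 31.8 kcal/mol above the separated molecules, in free energy (low modes after Grimme, 1 M) at ωB97M-V/def2-TZVP//B3LYP-D3(BJ)/def2-SVP in the gas phase.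

All of these count from the separated molecules. The other starting point is the complex of the two partners. From that complex the calculation has a barrier of 25.9 kcal/mol above the complex of the two partners, in electronic energy at ωB97M-V/def2-TZVP//B3LYP-D3(BJ)/def2-SVP in the gas phase. The matching free-energy entry is a barrier of 26.8 kcal/mol above the complex of the two partners, in free energy (low modes after Grimme, 1 M) at ωB97M-V/def2-TZVP//B3LYP-D3(BJ)/def2-SVP in the gas phase.

Where does the step lead? The path ends with a reaction energy of -56.0 kcal/mol between the minima at the two ends of the path, in electronic energy at ωB97M-V/def2-TZVP//B3LYP-D3(BJ)/def2-SVP in the gas phase. The same two minima have a reaction energy of -55.4 kcal/mol between the minima at the two ends of the path, in electronic energy at B3LYP-D3(BJ)/def2-SVP in the gas phase. The calculation also reports a reaction energy of -51.7 kcal/mol between the separate, relaxed molecules of the two sides, in electronic energy at ωB97M-V/def2-TZVP//B3LYP-D3(BJ)/def2-SVP in the gas phase. The blind forecast of -56.0 kcal/mol for the reaction energy in electronic energy between the separate, relaxed molecules of the two sides at ωB97M-V/def2-TZVP//B3LYP-D3(BJ)/def2-SVP in the gas phase lies 4.3 kcal/mol under the calculated value.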